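Begin with the groups on and next to the reacting atoms, as drawn in `CO[CH:2]=[C:7]=O.C[C:3](C)=[C:6]=O>>CO[C@@H:2]1[C:7](=O)[C:3](C)(C)[C:6]1=O`. The step drawn here, read from left to right, is a [2+2] cycloaddition of two ketenes to a cyclobutane-1,3-dione.

What sits on the reacting carbons of the left-hand molecule, `CO[CH:2]=[C:7]=O`? C2 bears a methoxy group and one hydrogen, and a double bond joins it to C7. C7 bears one oxygen, held by a double bond. And what about the right-hand molecule, `C[C:3](C)=[C:6]=O`? C3 bears two methyl groups and no hydrogen, and a double bond joins it to C6, which also bears one doubly bonded oxygen. You can see that each molecule brings one substituted carbon, C2 or C3, and one carbonyl carbon, C7 or C6.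

Which bonds change? Two bonds form, both between the two molecules. C2-C6 is a new bond, joining the methoxy-bearing carbon to the carbonyl carbon of the partner. C7-C3 is the other new bond, joining the remaining carbonyl carbon to the carbon with the two methyl groups. Inside each molecule, one carbon-carbon double bond changes: C2-C7 drops to a single bond, and C3-C6 drops to a single bond. No bond breaks, and both carbon-oxygen double bonds remain as drawn.

What is new in the product, `CO[C@@H:2]1[C:7](=O)[C:3](C)(C)[C:6]1=O`? It has a four-membered ring of carbons, running C2, C7, C3, C6, with the carbonyl carbons C7 and C6 across the ring from each other. C2 now bears its methoxy group and hydrogen on a ring carbon, and C3 bears its two methyl groups the same way.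

On geometries from B3LYP-D3(BJ)/def2-SVP throughout: electronic energies in the gas phase, with barriers from the separated molecules. At B3LYP/def2-SVP this step's barrier is 20.2 kcal/mol, at B3LYP-D3(BJ)/def2-SVP 12.9 kcal/mol: a move by -7.3 kcal/mol. Its class, 99 steps computed alike, has a median of -6.1 kcal/mol for that change, with eight of ten from -8.0 kcal/mol to -4.8 kcal/mol: this step lies inside that span. A next step of this class computed alike: its barrier at B3LYP/def2-SVP plus the class's median, give or take 1.9 kcal/mol, is what to expect at B3LYP-D3(BJ)/def2-SVP: it held in eight of ten or more of these steps. This step's own sum, 14.1 kcal/mol, misses its barrier at B3LYP-D3(BJ)/def2-SVP by 1.2 kcal/mol: within the allowance; taken as it is, the barrier at B3LYP/def2-SVP misses that at B3LYP-D3(BJ)/def2-SVP by 7.3 kcal/mol; this step is one of the 99 steps counted.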